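How high is the barrier of this step, and how far does that number differ from one level of theory to another?

Start with the drawing: `C/[CH:7]=[CH:5]\[CH:2]=[CH2:3].CC(=O)OC[CH:6]=[O:8]>>CC(=O)OC[C@H:6]1[CH2:3][CH:2]=[CH:5][C@H:7](C)[O:8]1`. Look at the two ends of the four-carbon chain. C3 is a methylene end, and C7 carries a methyl group. C2 and C5 stand inside the chain, each bearing one hydrogen. In the second molecule, C6 is the aldehyde carbon; the acetoxymethyl group sits on it, and O8 is doubly bonded to it.

As drawn, from left to right, this step is a hetero-Diels-Alder reaction of a diene with a heterodienophile.

Now read off what has to change. C3-C6 forms at the methylene end, and C7-O8 forms at the end that bears the methyl group. C6-O8 drops to a single bond. C3-C2 drops to a single bond, C5-C7 drops to a single bond, and C2-C5 rises to a double bond. The product therefore holds a six-membered ring of O8, C6, C3, C2, C5 and C7, with the acetoxymethyl group on C6 and the methyl group on C7.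

At the saddle point the reacting atoms form a ring of six atoms, and the shape is endo, with the acetoxymethyl group as the reference group. That saddle point and the minima on both sides were optimised at B3LYP-D3(BJ)/def2-SVP in gas phase. Each other level is a single point on those geometries. How large is the shift in the barrier at each of those levels, and which way does it go? How high is the barrier at each level? What becomes of the reaction energy?

Unless the sentence names something else, read every energy as electronic energy at B3LYP-D3(BJ)/def2-SVP in the gas phase and every barrier as measured from the separated molecules.

Take the shifts in turn. With B3LYP-D3(BJ)/def2-SVP as the reference, B3LYP/6-31G(d)//B3LYP-D3(BJ)/def2-SVP gives a barrier, counted from the separated molecules, that is 8.2 kcal/mol higher, in electronic energy in the gas phase. For the second single point, with B3LYP-D3(BJ)/def2-SVP as the reference, M06-2X/6-311+G(d,p)//B3LYP-D3(BJ)/def2-SVP gives a barrier, counted from the separated molecules, that is 5.0 kcal/mol higher, in electronic energy in the gas phase.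

Now the heights themselves, in the same order of levels, with the reference in front. On the geometries optimised at B3LYP-D3(BJ)/def2-SVP, the saddle point's and those of the minima on both sides, the barrier in electronic energy above the separated molecules in the gas phase comes to 19.6 kcal/mol at B3LYP-D3(BJ)/def2-SVP, 27.8 kcal/mol at B3LYP/6-31G(d) and 24.6 kcal/mol at M06-2X/6-311+G(d,p).

The reaction energy remains, again level by level. The step comes out with a reaction energy of -30.1 kcal/mol between the separate, relaxed molecules of the two sides, in electronic energy at B3LYP-D3(BJ)/def2-SVP in the gas phase. Next comes a reaction energy of -22.7 kcal/mol between the separate, relaxed molecules of the two sides, in electronic energy at B3LYP/6-31G(d)//B3LYP-D3(BJ)/def2-SVP in the gas phase. The third entry is a reaction energy of -31.3 kcal/mol between the separate, relaxed molecules of the two sides, in electronic energy at M06-2X/6-311+G(d,p)//B3LYP-D3(BJ)/def2-SVP in the gas phase.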